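Four bonds have to change in `C[C@@:5]1(c2c(F)c(F)c(F)c(F)c2F)[CH:1]=[CH:3][O:9]1>>C/[C:5](c1c(F)c(F)c(F)c(F)c1F)=[CH:1]/[CH:3]=[O:9]`: O9-C5, O9-C3, C1-C5 and C3-C1. O9-C5 breaks. O9-C3 rises to a double bond. C1-C5 rises to a double bond. C3-C1 drops to a single bond. Nothing is added and nothing leaves, so the starting material and the product are isomers.

Take the left side first. The starting material is a four-membered ring of three carbons and one oxygen, with one carbon-carbon double bond in the ring. C5 carries a methyl group and a pentafluorophenyl group, and it has two ring neighbours, C1 and O9. C3 sits between C1 and O9 and holds one hydrogen, as does C1. C5 is a stereocentre as drawn.

Now the right side. The ring is gone, and what remains is an open chain. O9 ends up as the carbonyl oxygen of an aldehyde at C3. C1 links that aldehyde carbon to C5, and C5 still holds the methyl group and the pentafluorophenyl group, now as a carbon of a double bond. The fluorinated ring takes no part in the list of bonds that change.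

As drawn, from left to right, this step is a four-electron ring opening of a 2H-oxete.

I want three things from the calculation. Is there any stop on the way from the ring to the open chain? How high is the climb? Where on the path does the transition state lie?

Barriers are counted from the minimum at the reactant end of the path; unless something else is named they are given in electronic energy, in the gas phase, at B3LYP-D3(BJ)/def2-SVP. The bond orders are of Wiberg's kind, in the IAO basis.

Watch the bond that has to go, the link from the ring oxygen to the carbon that holds the pentafluorophenyl group. Along the computed path, at 52% of the stretch of the path in which the bonds change the electronic energy at B3LYP-D3(BJ)/def2-SVP in the gas phase is 23.0 kcal/mol above the minimum at the reactant end of the path, with O9-C5 at 1.97 Å (bond order 0.56).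

Next, look at where the climb tops out. The transition state comes at 62% of the stretch of the path in which the bonds change, and judged by how far the bond changes have come, the transition state is central. The path has a single stage. The climb comes out as a barrier in electronic energy above the minimum at the reactant end of the path at B3LYP-D3(BJ)/def2-SVP in the gas phase that comes to 23.9 kcal/mol, with a barrier in electronic energy above the minimum at the reactant end of the path at ωB97M-V/def2-TZVP//B3LYP-D3(BJ)/def2-SVP in the gas phase that comes to 28.4 kcal/mol standing beside it.

Past the top, stay with the same link between the ring oxygen and the carbon bearing the methyl group. At 73% of the stretch of the path in which the bonds change the electronic energy at B3LYP-D3(BJ)/def2-SVP in the gas phase is 22.9 kcal/mol above the minimum at the reactant end of the path, with O9-C5 at 2.12 Å (bond order 0.32). The point at 73% of that stretch is not the path's end: its energy stands 51.9 kcal/mol above the minimum at the product end of the path. The step has a -29.0 kcal/mol reaction energy in electronic energy between the minima at the two ends of the path at B3LYP-D3(BJ)/def2-SVP in the gas phase.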